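The forecaster thought of two ends meeting a triple bond the moment it saw the drawing. Here is that drawing, labels and all: `CC(=O)Oc1ccc([C:2]#[N+:8][S-:3])cc1.Cl[C:1]#[CH:4]>>CC(=O)Oc1ccc(-[c:2]2[n:8][s:3][c:1](Cl)[cH:4]2)cc1`. The step drawn here, read from left to right, is a 1,3-dipolar cycloaddition of a nitrile sulfide to an alkyne. Partner A is `CC(=O)Oc1ccc([C:2]#[N+:8][S-:3])cc1`, which bears C2, S3 and N8, and partner B is `[CH:4]#[C:1]Cl`, which bears C1 and C4.

Read it the way you would read any scheme, atom by atom. Partner A is a benzene ring with two groups at opposite corners: the ester group on one side and C2 on the other. C2 is triply bonded to N8 as drawn, and N8 is bonded to S3. N8 carries a formal positive charge, and S3 ends the chain with a formal negative charge. Partner B is two carbons joined by a triple bond: C1 holds the chlorine and C4 holds the hydrogen. On the right of the arrow, C2-C4 forms as a new bond and S3-C1 forms as a new bond. The product carries a five-membered ring with the aryl group and the chlorine on it. The ester group takes no part in the drawn bond changes.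

The forecaster reasoned that the soft, polarizable sulfur end should make this dipole reactive. It reasoned that dispersion between the aryl ring and the alkyne should trim the barrier further. The forecaster judged that the carbon-carbon contact should be the tighter one at the transition state, since two small atoms should give the strongest overlap. The forecaster argued that the sulfur-carbon contact should stay looser, with a large atom expected to keep long bonds. The forecaster reasoned that a step releasing so much energy over a low barrier should look like its reactants, so it judged the transition state to be early.

Now to the calculation, one question at a time. How does the path run? The path runs in one stage, and the saddle point has a single imaginary frequency of 391i cm-1. In the motion over the top, C2-C4 makes up 68% of the stretching of the two forming bonds in the imaginary mode, and S3-C1 makes up 32% of the stretching of the two forming bonds in the imaginary mode.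

Any contact distance needs a yardstick. That yardstick comes from the new ring, with C2-C4 measuring 1.44 Å at the product end of the path and S3-C1 measuring 1.74 Å. The saddle point shows C2-C4 measuring 2.32 Å at the transition state. The forecast of 2.22 Å for C2-C4 is 0.10 Å shorter than the calculated value and counts as a hit. On the sulfur side the distance comes out as S3-C1 measuring 2.76 Å. The forecast of 2.62 Å for S3-C1 is 0.14 Å shorter than the calculated value and counts as a hit.

Distances are one gauge of a forming bond. By bond order is meant the Wiberg bond order in the IAO basis, by charge the IAO charge, at B3LYP-D3(BJ)/def2-SVP. The two new links carry a C2-C4 bond order of 0.22 at the transition state and an S3-C1 bond order of 0.21. The old multiple bonds stand at a C2-N8 bond order of 2.16 and a C4-C1 bond order of 2.58. The two forming bonds have made 18% of their change in bond order on average. The blind forecast that the transition state would be early holds: this is an early transition state.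

What about charge moving between the partners? Partner A has given up 0.08 e of charge at the transition state, and partner B has taken up 0.08 e of charge at the transition state. The sulfur end has -0.08 e on S3 at the reactant end of the path, and then 0.04 e on S3 at the transition state. On the orbital side, the gap from the HOMO of partner B to the LUMO of partner A at B3LYP-D3(BJ)/def2-SVP, 5.6 eV, is smaller than the gap from the HOMO of partner A to the LUMO of partner B at B3LYP-D3(BJ)/def2-SVP, 6.6 eV.

Last comes the energy, the number anyone planning a run would look for. Unless something else is named, an energy here is an electronic energy with zero-point energy at B3LYP-D3(BJ)/def2-TZVP on geometries from B3LYP-D3(BJ)/def2-SVP in the gas phase, and a barrier is counted from the separated molecules. Across the whole step the calculation gives a -77.9 kcal/mol reaction energy in electronic energy with zero-point energy between the separate, relaxed molecules of the two sides at B3LYP-D3(BJ)/def2-TZVP//B3LYP-D3(BJ)/def2-SVP in the gas phase. The climb comes to a 10.7 kcal/mol barrier in electronic energy with zero-point energy above the separated molecules at B3LYP-D3(BJ)/def2-TZVP//B3LYP-D3(BJ)/def2-SVP in the gas phase. The blind forecast of 12.5 kcal/mol for the barrier in electronic energy with zero-point energy above the separated molecules at B3LYP-D3(BJ)/def2-TZVP//B3LYP-D3(BJ)/def2-SVP in the gas phase lies 1.8 kcal/mol over the calculated value and counts as a hit. With the geometries unchanged, a better level, ωB97M-V/def2-TZVP, gives this step a reaction energy of -86.7 kcal/mol with zero-point energy.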